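`FC(F)(F)Oc1ccc([C:9]#[N+:8][CH-:6][CH:4]=[CH2:2])cc1`

Which groups sit on the reacting atoms? C9 bears a benzene ring, and the para position of that ring carries a trifluoromethoxy group. C2 is a methylene end, the terminal carbon of a vinyl group. The reaction as drawn is `FC(F)(F)Oc1ccc([C:9]#[N+:8][CH-:6][CH:4]=[CH2:2])cc1>>FC(F)(F)Oc1ccc([C:9]2=[N:8][CH:6]=[CH:4][CH2:2]2)cc1`. As drawn, from left to right, this step is a 1,5-electrocyclisation of a C-vinyl nitrile ylide.

What is the molecule on the left? It is an open chain with formal charges. C2 is double-bonded to C4, C4 is singly bonded to C6, and C6 is singly bonded to N8. N8 is triple-bonded to C9. The formal positive charge stands on N8 and the formal negative charge on C6, which makes the benzene ring and the vinyl group the two ends of the chain.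

What is the molecule on the right? It is an uncharged five-membered ring of four carbons and one nitrogen, in the sequence C9, N8, C6, C4, C2. The benzene ring now stands on a ring atom, C9, which is bonded to N8 and C2. C2 carries two hydrogens, C4 and C6 carry one each, and N8 carries none.

Which bonds are new, and which are gone? The new bond is C9-C2, and it closes the ring. C6-C4 rises to a double bond. C4-C2 drops to a single bond. C9-N8, a triple bond on the left, is a double bond on the right. No drawn connection between two atoms breaks.

The energies are electronic, in the gas phase; one set of geometries, optimised at B3LYP-D3(BJ)/def2-SVP, serves both levels; reaction energies are differences between the reactant and the product, each at its lowest located minimum. From B3LYP-D3(BJ)/def2-SVP to B3LYP-D3(BJ)/def2-TZVP this step's reaction energy goes from -42.1 kcal/mol to -40.7 kcal/mol: the reaction energy shifts by +1.4 kcal/mol. Among the 99 steps counted for this class, the median shift is +1.2 kcal/mol, with eight of ten between +0.6 kcal/mol and +1.9 kcal/mol; among those counted, this step lies inside that span. With a further step of this class in hand, add 1.2 kcal/mol to the value at B3LYP-D3(BJ)/def2-SVP, and the result estimates that step's reaction energy at B3LYP-D3(BJ)/def2-TZVP; 0.7 kcal/mol is the margin, as far as that span reaches from the median; the margin tells how well the one level can stand in for the other in this class, not how accurate either is. This step by the rule: -42.1 kcal/mol plus 1.2 kcal/mol comes to -40.9 kcal/mol; the calculation at B3LYP-D3(BJ)/def2-TZVP has -40.7 kcal/mol, 0.2 kcal/mol away, inside the margin. B3LYP-D3(BJ)/def2-TZVP puts this step's reaction energy too high: on the same geometries ωB97M-V/def2-TZVP gives -50.8 kcal/mol.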